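`C=C/[CH:5]=[N+:2](\C)[CH2-:4].CS[C:1]#[CH:3]>>C=C[C@H:5]1[N:2](C)[CH2:4][C:1](SC)=[CH:3]1`

`C/[N+:2]([CH2-:4])=[CH:5]\[C:6](C)=O.CS[C:1]#[CH:3]>>CS[C:1]1=[CH:3][C@H:5]([C:6](C)=O)[N:2](C)[CH2:4]1`

The pair shown is made of two reactions of a single class: each time, from left to right as drawn, a 1,3-dipolar cycloaddition of an azomethine ylide to an alkyne.

Both the vinyl member and the acetyl member start from the same alkyne, with a methylthio group on C1 and a hydrogen on C3. The other molecule on the left-hand side of each reaction is an azomethine ylide with the chain C5, N2, C4: N2 carries a methyl group and a positive formal charge, C4 is a methylene end with a negative formal charge, and C5 is joined to N2 by a double bond. The right-hand side of each reaction holds one molecule, a neutral ring of five atoms in the order C5, N2, C4, C1, C3. Two bonds stand there that the left-hand side lacks: C5-C3 and C4-C1. The triple bond C3-C1 of the alkyne is a double bond in the ring, and the double bond C5-N2 of the ylide is a single bond. The one changed group is on C5: a vinyl group in the vinyl member and an acetyl group, bound through its carbonyl carbon C6, in the acetyl member. On both sides of each reaction this group sits directly on C5, an atom whose bonds change; in the ring, C5 lies between N2 and C3.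

Neither the kind of energy nor the medium changes: each number is an electronic reaction energy in the gas phase; two reaction energies within 1.0 kcal/mol of each other are too close to call; otherwise the more negative one is named as the lower; a reaction energy is, for both members, the difference between the separate, relaxed molecules of the two sides, left-hand side subtracted from right-hand side; structures are not part of the comparison: reactants and products are those optimised at B3LYP-D3(BJ)/def2-SVP for both levels.

At B3LYP-D3(BJ)/def2-SVP the reaction energy of the vinyl member is -80.3 kcal/mol and that of the acetyl member -73.8 kcal/mol; the two differ by 6.5 kcal/mol, with the vinyl member the lower.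

The vinyl member's reaction energy at B3LYP-D3(BJ)/def2-TZVP amounts to -73.3 kcal/mol, the acetyl member's to -66.8 kcal/mol; the difference comes to 6.5 kcal/mol, and the lower value belongs to the vinyl member.

On paper, the acetyl member's reaction forwards and the vinyl member's backwards add up to an exchange, whose energy is the acetyl member's reaction energy less the vinyl member's.

On going from B3LYP-D3(BJ)/def2-SVP to B3LYP-D3(BJ)/def2-TZVP the reaction energy of the vinyl member shifts by +7.0 kcal/mol, the one of the acetyl member by +7.0 kcal/mol; the difference is +6.5 kcal/mol both times: unchanged to the tenth.

For this class the count runs over 876 pairs, which draw on 582 reactions: this change of level shifts a reaction energy by 7.4 kcal/mol and the difference within a pair by 0.4 kcal/mol, median sizes; in eight pairs out of ten the difference changes by at most 0.9 kcal/mol; a lower member is named at B3LYP-D3(BJ)/def2-SVP in 763 pairs; at B3LYP-D3(BJ)/def2-TZVP that member stays lower in 738, gives way in none, and the call is too close in 25; this pair is one of the pairs counted for the class.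

If a pair is a new one of this class, take the difference at B3LYP-D3(BJ)/def2-TZVP to be its value at B3LYP-D3(BJ)/def2-SVP: within 0.9 kcal/mol of that value eight times out of ten; in 738 of the 763 ranked pairs the lower member stays the same; for a single reaction energy the median shift is 7.4 kcal/mol: at least twice a difference's 0.4 kcal/mol; the accuracy of either level is not what these counts test.

The rule holds exactly here: the difference is the same to the tenth at both settings; and the vinyl member keeps the lower reaction energy from B3LYP-D3(BJ)/def2-SVP to B3LYP-D3(BJ)/def2-TZVP.

How often such an estimate holds was counted on some computed cases of the class; for further cases it may hold less often.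

On the same geometries the more reliable ωB97M-V/def2-TZVP gives reaction energies of -85.9 kcal/mol for the vinyl member and -77.8 kcal/mol for the acetyl member.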